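Bonds to make and break in `N#Cc1cccc([C@H:3]2[CH:8]=[CH:2][CH2:4][CH:7]=[CH:5]2)c1>>N#Cc1cccc(-[c:3]2[cH:8][cH:2][cH:4][cH:7][cH:5]2)c1.[H][H]`: H3-C3 breaks, C4-H4 breaks, H3-H4 forms. That makes two bonds lost and one new, and everything else that changes sits inside one ring.

Walk that ring as drawn: C3, C8, C2, C4, C7, C5, then back to C3. It has six atoms. C8-C2 and C7-C5 are its two double bonds, and the other four ring bonds are drawn single. C3 carries H3 and the cyanophenyl group, so it is a saturated carbon with one hydrogen. C4 is a methylene carbon: it carries H4 and a second hydrogen, and that second hydrogen stays on C4 in the product. Note to self: C3 and C4 are not neighbours. C8 and C2 lie between them on one side, C5 and C7 on the other, so H3 and H4 start on ring atoms across from each other.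

Now take both hydrogens off. The ring ends up as a benzene ring. C3-C8, C3-C5, C2-C4 and C4-C7, the four bonds drawn single, gain double-bond character. C8-C2 and C7-C5 give up double-bond character. Drawn with alternating bonds, the product ring has three double bonds against two in the reactant ring, so the ring gains one double bond for the one hydrogen molecule it gives off. No carbon-carbon bond breaks or forms anywhere. The second ring, with its cyano group meta to the link, has no bond that changes, and the link from C3 to that ring stays in place. The product is a biphenyl with one cyano group.

So how high is the barrier to this step?

Energies are electronic, at B3LYP-D3(BJ)/def2-SVP; the barrier is counted from the minimum at the reactant end of the path; each number in a solvent rests on single points at the gas-phase geometries and is set against the gas phase; 0.5 kcal/mol or less counts as about the same. The reactant end of the path is the ring with both hydrogens on it, C3 bearing H3 and C4 bearing H4. For this step the calculation gives a barrier of 45.6 kcal/mol in the gas phase. In the conductor-like model acetonitrile lowers the barrier by 0.4 kcal/mol and toluene lowers it by 0.2 kcal/mol: both count as about the same as in the gas phase. In SMD acetonitrile lowers the barrier by 0.2 kcal/mol and toluene leaves it unchanged to the tenth of a kcal/mol: both count as about the same as in the gas phase. For each solvent the two continuum models, the conductor-like one and SMD, give barriers within 0.5 kcal/mol of each other. Charges are IAO charges. The named atoms are H3, H4 and the ring carbons C3, C8, C2, C4, C7 and C5 as drawn: H3-C3 and C4-H4 break, H3-H4 forms, C3-C8, C3-C5, C2-C4 and C4-C7 gain double-bond character, and C8-C2 and C7-C5 give it up. Signs aside, the named atoms bear 0.36 e less charge at the transition state than at the reactant end of the path. Take 100 steps computed alike whose named atoms bear over 0.10 e less charge, signs aside, at the transition state: acetonitrile in the conductor-like model lowers the barrier in 31 of them, leaves it about the same in 36 and raises it in 33; this step is among the 36 with about the same barrier; in SMD acetonitrile leaves this step's barrier about the same.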